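How far along its path does the saddle point lie when `CN(C)C(=O)[CH:9]=[N+:8]=[N-:3].FC(F)(F)[C:2]#[CH:1]>>CN(C)C(=O)[C@@H:9]1[N:8]=[N:3][C:2](C(F)(F)F)=[CH:1]1` takes place, and does this step go with others of its kind?

Two bonds have to be made, C9-C1 and N3-C2, and none has to be broken. The step drawn here, read from left to right, is a 1,3-dipolar cycloaddition of a diazo compound to an alkyne.

Let us take the two partners in turn. The diazo compound brings a chain of three reacting atoms: C9, N8 and N3. As drawn, C9 is doubly bonded to N8, and N8 is doubly bonded to the terminal nitrogen, N3. The drawing puts a formal plus charge on N8 and a formal minus charge on N3. C9 carries one hydrogen and the dimethylamide group, attached through its carbonyl carbon, and the two methyl groups stand on the amide nitrogen. The carbonyl carbon is therefore directly bonded to a reacting atom.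

The alkyne brings two reacting atoms, C1 and C2, joined by a triple bond. C1 carries one hydrogen, and C2 carries the trifluoromethyl group.

Now bring the partners together. C9-C1 forms between the diazo carbon and the alkyne carbon that bears the hydrogen. N3-C2 forms between the terminal nitrogen and the alkyne carbon that bears the trifluoromethyl group. C9-N8 drops to a single bond, and C1-C2 drops to a double bond. Between N8 and N3, the drawing shows a double bond on both sides of the arrow.

Look next at what each atom holds in the product. C9 has four single bonds, to its hydrogen, the carbonyl carbon, N8 and C1. C1 keeps its hydrogen, and C2 keeps the trifluoromethyl group.

The product contains a five-membered ring of three carbons and two nitrogens, and it carries no formal charges as drawn.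

At the saddle point, the reacting atoms C9, N8, N3, C2 and C1 form a ring of five atoms, and the amide carbonyl group is s-trans to the reacting C9-N8 double bond. How far have C9-C1 and N3-C2 come at that point, and how does this step stand among its relatives?

Energies are electronic, at B3LYP-D3(BJ)/def2-SVP in the gas phase, counted from the complex of the two partners; how far a bond has come means the share made of its change in Wiberg bond order between the path's two ends.

The step has a barrier of 17.4 kcal/mol and a reaction energy of -47.2 kcal/mol.

The saddle point in numbers: C9-C1 2.20 Å (bond order 0.32) and N3-C2 2.31 Å (bond order 0.24).

27%: so far, on the mean, the two forming bonds have come at the saddle point; over 233 steps of the class, computed alike, the median is 27%, and the middle eight tenths run from 23% to 30%: this step lies inside that span.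

Halved at the median of their reaction energies, -44.0 kcal/mol, these steps show a median of 25% at the saddle points of the more downhill half and of 28% in the other half: in this class the bonds have come less far at the saddle points of the more downhill steps; this step is of the more downhill half.

Beside two other classes computed alike, from the most downhill on, each with its median reaction energy and the median of how far the bonds have come at its saddle points: this step's class, 233 steps: -44.0 kcal/mol, 27%; a loss of carbon dioxide from a beta-lactone ([2+2] cycloreversion to an alkene), 142 steps: -14.7 kcal/mol, 59%; a loss of dinitrogen from a 2,5-disubstituted tetrazole to a nitrile imine, 74 steps: +20.4 kcal/mol, 68%.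

On a next step of this step's class allow for 4 points to either side of the class's median: eight of ten or more of its steps lie within that; less far the more downhill that next step is.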